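Look at the structures as drawn: `Cc1ccc(/C=C/C(=O)N[C@@H]2CCCC[C@H]2[OH:1])cc1.CN(C)c1cc[n+:7]([C:8](C)=O)cc1.CC(=O)[O-:5]>>Cc1ccc(/C=C/C(=O)N[C@@H]2CCCC[C@H]2[O:1][C:8](C)=O)cc1.CC(=O)[OH:5].CN(C)c1cc[n:7]cc1`. What sits on the reacting atoms? O1 is a hydroxyl oxygen carrying H1, and it stands on a carbon of a cyclohexane ring. The next ring carbon bears an amide nitrogen, and that amide leads out to an alkene and a methyl-substituted benzene ring. C8 is the carbonyl carbon of an acetyl group, bonded to N7. N7 is the ring nitrogen of a pyridinium ring with a formal positive charge, and a dimethylamino group stands on the ring carbon opposite N7. O5 is an oxygen of the acetate, the species with the formal negative charge.

What happens here is an acyl transfer from an acyl pyridinium ion to an alcohol, with a carboxylate taking the proton.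

Which bonds have to change? O1-C8 forms and H1-O5 forms; C8-N7 breaks and O1-H1 breaks.

What would you expect from the drawing alone? The forecaster was shown the structures, the changing bonds, the method and what was asked, but no number. The forecaster pictured the reactants in the gas phase as a tightly bound ion pair. The forecaster reasoned that the acetyl carbon should remain highly electrophilic, and it expected the pyridine to be a very good leaving group. The forecaster reasoned that the cost should lie in reorganising the ion pair and bending the acetyl group out of plane.

What about the bond to the ring? The forecaster argued that developing alkoxide character should push out the pyridine as C8 pyramidalises. It expected C8-N7 to be clearly stretched at the saddle point.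

And the proton? The forecaster reasoned that the alcohol should be less acidic than acetic acid in the gas phase. The forecaster concluded that proton transfer to acetate should become favourable only as O1 bonds to C8. It expected rising positive character on O1 to make the proton more acidic. The forecaster pictured H1 as shared, close to the midpoint between the two oxygens.

Now to the calculation. How long are the two breaking bonds to begin with? The computation finds a C8-N7 separation of 1.45 Å at the path's start and an O1-H1 distance of 1.00 Å at the path's reactant end.

Now the question you came for: how long is each bond at the saddle point? The optimised structure shows lengths of 1.97 Å for O1-C8 and 1.08 Å for H1-O5 and 1.52 Å for C8-N7 and 1.39 Å for O1-H1 in the transition state. For the bond to the ring nitrogen, the guess of 1.75 Å for C8-N7 ended up 0.23 Å too long. The guess of 1.25 Å for O1-H1 came out 0.14 Å too short.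

How far has each bond changed? GFN2-xTB supplied the bond orders, of Wiberg's kind. On the forming side you read O1-C8 with a bond order of 0.35 at the transition state and H1-O5 with a bond order of 0.60. On the breaking side you read C8-N7 with a bond order of 0.83 and O1-H1 with a bond order of 0.24. Compare the new bonds in the products: you will find an O1-C8 length of 1.37 Å at the path's product end and an H1-O5 distance of 0.98 Å in the path's last minimum.

What is the barrier, then? The origin of energies and structures is OrbMol v2, which is a neural network potential. The potential approximates ωB97M-V with def2-TZVPD. Every electronic energy holds a correction from a small network trained on similar steps at the potential's target DFT level. Gas-phase electronic energy is meant, measured from the reactant-side minimum; at the reactant end the molecules lie together as a single complex. This step comes with a 10.2 kcal/mol barrier. The blind guess of 9.0 kcal/mol for the barrier was 1.2 kcal/mol too low. The barrier counts from a single conformer and arrangement of the partners, and a lower one is not ruled out.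

And where does the step finish? The calculation closes it with an energy of reaction of -12.9 kcal/mol between the two end minima, where the products lie together as one complex. The electronic energies contain no zero-point energy, while a hydrogen moves in this step. The path ends with the pyridine off the carbon, and a shallow adduct in between cannot be ruled out at the reference level.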